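Notes to self on the rearrangement of `CC(C)(C)/[CH:7]=[CH:4]\[O:9][CH2:6]/[CH:2]=[CH:3]/C` into `CC(C)(C)[C@H:7]([C@@H:3](C)[CH:2]=[CH2:6])[CH:4]=[O:9]`, the route through the boat.

Start with what sits where. C7 carries the tert-butyl group and is doubly bonded to C4. C4 is bonded to O9, and O9 to the methylene carbon C6. C6 is attached to C2, which is doubly bonded to C3, and C3 bears a methyl group. So the chain C7, C4, O9, C6, C2, C3 has an alkene at each end and the ether oxygen in the middle. In the product the ends of that chain are joined and the middle is cut. C7-C3 forms. O9-C6 breaks. C4-O9 rises to a double bond, which gives the aldehyde, and C6-C2 rises to a double bond, which gives the terminal vinyl group. C7-C4 drops to a single bond, and C2-C3 drops to a single bond. At the transition state the reacting atoms form a ring of six atoms, in the boat shape.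

What would one say from the structures alone? The forecaster reasoned that the tert-butyl group on the bond-forming carbon, together with the cis geometry of the vinyl ether, would add to the cost of a boat. It expected the methyl on C3 to add a further cost. On timing, the forecaster argued that oxygen would support developing positive character at the allylic carbon and that the growing carbonyl would gain strength soon, so cleavage should run ahead of carbon-carbon bonding. It thought the boat's poorer overlap between the two carbon termini should sharpen that order. The forecaster judged the reaction to be only mildly exothermic, so the saddle point should sit roughly midway. It pictured a single transition state with no intermediate, so the bonds would change in one go.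

Conventions before any numbers: energies are given in electronic energy at B3LYP-D3(BJ)/def2-SVP in the gas phase, unless something else is named, and a barrier is counted from the minimum at the reactant end of the path. Also, by bond order is meant the Wiberg bond order in the IAO basis.

Now walk the path from the reactant end. The place to stop is the top, looking at the two sigma bonds of the ring side by side: at 41% of the stretch of the path in which the bonds change the electronic energy at B3LYP-D3(BJ)/def2-SVP in the gas phase is 30.8 kcal/mol above the minimum at the reactant end of the path, with C7-C3 at 2.56 Å (bond order 0.24), O9-C6 at 2.07 Å (0.33). That top is a 30.8 kcal/mol barrier in electronic energy above the minimum at the reactant end of the path at B3LYP-D3(BJ)/def2-SVP in the gas phase. A single-point energy on the same geometry gives a 38.1 kcal/mol barrier in electronic energy above the minimum at the reactant end of the path at ωB97M-V/def2-TZVP//B3LYP-D3(BJ)/def2-SVP in the gas phase. On the height of the climb, the blind forecast of 33.0 kcal/mol for the barrier in electronic energy above the minimum at the reactant end of the path at B3LYP-D3(BJ)/def2-SVP in the gas phase lies 2.2 kcal/mol over the calculated value.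

Where does the saddle stand among the bond changes? The blind forecast that the transition state would be central holds: judged by how far the bond changes have come, the transition state is central.

Next, which of the two sigma bonds is further along at the top. At that point at the transition state, C7-C3 is less advanced than O9-C6. The midpoints of the two changes locate this on the path: O9-C6 reaches half of its change at 31% of the stretch of the path in which the bonds change, and C7-C3 reaches half of its change at 62% of that stretch. As for the sequence over the whole path, the blind forecast that O9-C6 would change before C7-C3 along the path holds: along the path C7-C3 lags behind O9-C6.

The forecast that the path would run in one stage holds: along the path the bonds change in one stage.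

Last stop is close to the product end, where the thing to check is the new carbon-carbon contact and the distance between oxygen and its former methylene partner: at 98% of the stretch of the path in which the bonds change the electronic energy at B3LYP-D3(BJ)/def2-SVP in the gas phase is 6.3 kcal/mol above the minimum at the reactant end of the path, with C7-C3 at 1.80 Å (bond order 0.84), O9-C6 at 2.61 Å (0.01).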